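The groups on the reacting atoms can be read straight off the drawing: `C/[N:6]=[N+:7](\C)[N-:2]C(=O)C(F)(F)F.COC[C:3]#[CH:9]>>COC[C:3]1=[CH:9][N:2](C(=O)C(F)(F)F)[N:7](C)[N:6]1C`. The step drawn here, read from left to right, is a 1,3-dipolar cycloaddition of an azimine to an alkyne.

In `C/[N:6]=[N+:7](\C)[N-:2]C(=O)C(F)(F)F` three nitrogens stand in a chain: N6, N7 and N2. N6 carries a methyl group and is joined to N7 by a double bond. N7, the middle nitrogen, carries a second methyl group and the formal positive charge. N2, at the other end of the chain, carries the formal negative charge and is bonded to the carbonyl carbon of a trifluoroacetyl group. The trifluoromethyl end of that group stands one carbon beyond the carbonyl.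

The partner, `[CH:9]#[C:3]COC`, is a terminal alkyne, with C3 and C9 joined by a triple bond. C9 is the end carbon and carries one hydrogen. C3 is the inner alkyne carbon and carries a methoxymethyl group, attached through its methylene carbon.

Each end of the nitrogen chain bonds to one alkyne carbon. N6-C3 forms, joining the methyl-bearing end of the chain to the carbon with the methoxymethyl group. N2-C9 forms, joining the nitrogen with the trifluoroacetyl group to the carbon with the hydrogen. N6-N7 drops to a single bond, and C3-C9 drops to a double bond. N7-N2 is drawn as a single bond on both sides of the arrow. The new ring in `COC[C:3]1=[CH:9][N:2](C(=O)C(F)(F)F)[N:7](C)[N:6]1C` has five members, C3, C9, N2, N7 and N6, with N7 and N2 formally neutral as drawn.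

The geometries come from B3LYP-D3(BJ)/def2-SVP; the barriers, electronic energies in the gas phase, count from the separated molecules. From M06-2X/def2-TZVP to ωB97M-V/def2-TZVP this step's barrier goes from 12.6 kcal/mol to 11.1 kcal/mol: by -1.5 kcal/mol. In its class, 279 steps computed alike, the same change comes to -0.9 kcal/mol in the median and to between -1.7 kcal/mol and -0.3 kcal/mol in eight of ten: this step lies inside that span. What to allow for on a next step of this class computed alike: 0.8 kcal/mol around the barrier at M06-2X/def2-TZVP with the class's median added, as in eight of ten or more of these steps. For this step the sum is 11.7 kcal/mol and the barrier at ωB97M-V/def2-TZVP 11.1 kcal/mol: 0.6 kcal/mol apart, within the allowance; taken as it is, the barrier at M06-2X/def2-TZVP misses that at ωB97M-V/def2-TZVP by 1.5 kcal/mol; this step is itself among the 279 steps counted.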